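I look at the drawing: `O[C@@H]1[C@H](O)[C@H](O[C@H]1n1cnc2c1ncnc2NC[C:7]#[CH:8])CO.c1(ccc(cc1)OC)[N:9]=[N+:4]=[N-:2]>>OC[C@@H]1[C@@H](O)[C@H]([C@@H](O1)n1c2c(nc1)c(NC[c:7]1[n:2][n:4][n:9](-c3ccc(OC)cc3)[cH:8]1)ncn2)O`.

I take the left side. The substrate carries a terminal alkyne. C8 bears its hydrogen. C7 bears the methylene group, and that group ties the alkyne to the amino nitrogen on the purine. The anisyl azide carries the chain N9, N4, N2. N9 sits on the benzene ring, and the methoxy group sits opposite it on that ring. N2 is the terminal nitrogen.

Now the right side. C8 is bonded to N9 and C7 is bonded to N2. The atoms C8, C7, N2, N4 and N9 close one ring. I commit to that reading: C8-N9 and C7-N2 are the new bonds.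

In kind, the step is a cycloaddition of an azide to a terminal alkyne that gives the 1,4-triazole.

I set the calculation aside and begin with a forecast made blind. The forecaster saw the structures, the changing bonds, the method and what was asked, but no number. The forecaster judged the alkyne unactivated because a methylene group separates it from the purine ring. The forecaster argued that the main cost should be bending the azide and the alkyne out of their linear shapes. It thought the methoxy group would have little effect on that cost. It expected the large exothermicity to help. It also reasoned that dispersion attraction between the aryl ring and the nucleoside should lower the barrier against a small model system.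

For the lengths the forecaster expected C8-N9 to be the shorter forming bond because C8 has no substituent. It reasoned that N9 could approach C8 closely despite the aryl group on that nitrogen. It expected C7-N2 to be the longer one because C7 carries the substituent.

I turn to the calculation. Gas-phase electronic energy is meant, measured from the separated molecules. Both geometries and energies come from OrbMol v2 (a neural network potential). The potential was fitted to ωB97M-V with def2-TZVPD. Energies and geometries both carry a correction from a small network taught on like steps at the potential's target DFT level.

How high is the climb? The calculation returns an activation barrier of 19.0 kcal/mol. The blind guess of 17.0 kcal/mol for the barrier ended up 2.0 kcal/mol too low. The barrier rests on a single starting conformer.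

Then the two sides of the step. I note a -75.0 kcal/mol reaction energy between the separate, relaxed molecules of the two sides.

Next I want the bonds. GFN2-xTB provided charges and Wiberg bond orders. How far have they changed? I find C8-N9 with a bond order of 0.25 in the transition state and C7-N2 with a bond order of 0.27. Beside them stand C8-C7 with a bond order of 2.59, N9-N4 with a bond order of 1.44 and N4-N2 with a bond order of 2.07.

Now the distances. For scale I take C8-N9 measuring 1.35 Å at the product end and C7-N2 measuring 1.36 Å in the path's last minimum.

I go to the terminal carbon. The optimised structure has C8-N9 at 2.14 Å at the saddle point. The forecast of 2.10 Å for C8-N9 turned out 0.04 Å too short.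

One distance remains, at the carbon with the methylene group. Next comes C7-N2 measuring 2.14 Å in the transition structure. The guess of 2.20 Å for C7-N2 came out 0.06 Å too long.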